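Let us write up the bonds that change in this step: `C(N)C(N(c1[c:5]c(ccc1SCc1ccccc1)C(=O)O)C[CH:8]=[CH2:3])=O>>S(c1ccc([c:5]2[CH2:3][CH:8]CN(c21)C(=O)CN)C(O)=O)Cc1ccccc1`. One bond forms, C3-C5, and nothing breaks; C3-C8 turns into a single bond. In kind, the step is a six-membered ring closure by an aryl radical onto an allyl group. Now the neighbours of the reacting atoms. C5 is the radical carbon of the benzene ring, and it lies between the ring carbon that bears the amide nitrogen and the ring carbon that bears the carboxyl group. C3 is the methylene end of the allyl group, and C8 is its inner carbon, joined through one methylene to that same nitrogen. In the product the unpaired electron is drawn on C8. The benzylthio group stands on the other ring carbon next to the nitrogen-bearing carbon, and the aminoacetyl group stands on the nitrogen. We have some questions for the board. How close are C3 and C5 at the saddle point? How much has the double bond stretched there? What is the barrier, and where does the step finish?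

The calculation finds C3-C5 measuring 2.37 Å at the saddle point, beside C3-C8 measuring 1.34 Å in the transition structure. Next to those we put the same double bond on either side of the step: C3-C8 measuring 1.32 Å at the reactant end of the path, and C3-C8 measuring 1.49 Å at the product end of the path. The new bond in the product comes out with C3-C5 measuring 1.52 Å at the end of the path.

Energies next: barriers count from the starting minimum, in gas-phase free energy (Grimme's treatment of low modes, at 298 K and 1 atm). The source of the energies and structures is OrbMol v2, which is a neural network potential. For the climb to the transition state we write a barrier that comes to 3.5 kcal/mol. The step as a whole comes out with a reaction energy of -34.8 kcal/mol from start to end of the path. The path was traced from a single initial conformer. The potential approximates ωB97M-V/def2-TZVPD.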